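`C1CO[B:1]([CH2:5][CH:4]=[CH2:2])O1.C1CC1[CH:3]=[O:8]`

The ring of atoms in which the bonds change has six members, B1, C5, C4, C2, C3 and O8, and all of them can be found in the reaction as drawn: `C1CO[B:1]([CH2:5][CH:4]=[CH2:2])O1.C1CC1[CH:3]=[O:8]>>C1CO[B:1]([O:8][C@@H:3](C2CC2)[CH2:2][CH:4]=[CH2:5])O1`. The step drawn here, read from left to right, is an allylboration of an aldehyde.

Two molecules stand on the left. One is `[CH2:2]=[CH:4][CH2:5][B:1]1OCCO1`, the boronic ester of ethylene glycol with an allyl group on boron: C5 is the methylene carbon bound to B1, and C2 is the methylene end of the chain, double-bonded to C4. The other is `[O:8]=[CH:3]C1CC1`, cyclopropanecarbaldehyde, with C3 as its carbonyl carbon and O8 as its carbonyl oxygen. One molecule stands on the right, the borate ester `C=CC[C@@H](OB1OCCO1)C1CC1`.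

Two bonds are new on the product side: C2-C3 joins the end of the allyl chain to the carbonyl carbon, and B1-O8 joins boron to the carbonyl oxygen. One bond is gone: C5-B1 breaks. C4-C5 rises to a double bond, while C2-C4 and O8-C3 each drop to a single bond.

The cyclopropyl group sits on C3, which the product shows as a stereocentre with one configuration drawn. B1 is part of a five-membered ring with two oxygen atoms of the glycol unit. C2 and C5 carry only hydrogen as substituents.

The two reaction energies told here are taken between the separate, relaxed molecules of the two sides, as the product side's energy less the reactant side's; a single level serves throughout, B3LYP-D3(BJ)/def2-SVP in the gas phase, for geometries and harmonic frequencies too; throughout this class two molecules become one; free energies are for ideal gases at 298.15 K, each species at 1 atm. This step has an electronic reaction energy of -40.3 kcal/mol; in free energy it stands at -22.7 kcal/mol: a correction of +17.6 kcal/mol. The entropy term alone comes to +14.4 kcal/mol: the product is one molecule where two moved and turned freely, and that motion is now vibration; zero-point energy and thermal enthalpy make up the other +3.2 kcal/mol of the correction. Leaving the class aside and counting all 22,021 computed steps in which two molecules become one, none larger than 28 non-hydrogen atoms, the corrections have their median at +18.1 kcal/mol; +16.1 kcal/mol to +19.7 kcal/mol holds four in five; a step of an unknown class can go by this: add 18.1 kcal/mol to its electronic reaction energy, give or take 2.0 kcal/mol. The margin is too narrow for some kinds of joining, though, whose correction is only about 15 kcal/mol. Counting this class alone, 98 steps give a median correction of +16.9 kcal/mol, four in five between +15.9 kcal/mol and +18.5 kcal/mol; the step told here stands inside that range. With the class known, add 16.9 kcal/mol to a further step's electronic reaction energy to get the one in free energy, with a margin of 1.6 kcal/mol, as far as that range reaches from the median; both margins are on the correction between the two kinds of energy, neither on the level's own error. For this step the count of molecules alone leads to -22.2 kcal/mol, the calculation to -22.7 kcal/mol: a gap of 0.5 kcal/mol, inside the count's margin of 2.0 kcal/mol. By the class's rule the estimate is -40.3 kcal/mol plus 16.9 kcal/mol, or -23.4 kcal/mol: a gap of 0.7 kcal/mol to the computed -22.7 kcal/mol, inside that rule's margin of 1.6 kcal/mol; on this step the rule by the count of molecules is the closer of the two.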